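On seeing `CN(C)C(=O)[C@@H:9]1[CH2:4][CH2:7][C:8]1=O>>CN(C)C(=O)[CH:9]=[CH2:4].O=[C:8]=[CH2:7]`, the forecaster pictured a four-membered ring coming apart at two bonds.

The step drawn here, read from left to right, is a [2+2] cycloreversion of a cyclobutanone to a ketene and an alkene.

The ring of `CN(C)C(=O)[C@@H:9]1[CH2:4][CH2:7][C:8]1=O` is all carbon. C8 carries the ring carbonyl oxygen, C9 carries the dimethylamide group, and C4 and C7 are the two methylene carbons between them. C7-C4 and C9-C8 break. C7-C8 and C4-C9 each rise to a double bond. C7 and C8 leave as `C=C=O`; C9 and C4 leave as `C=CC(=O)N(C)C`.

Which of the two breaking bonds should be stretched more at the saddle point? The forecaster reasoned that C8 would keep its contact with C9 as long as possible. It argued that this contact should carry the communication between the ketene carbonyl and the growing alkene. The forecaster expected C7-C4 to be the stretched bond, and it expected C9-C8 to stay within bonding distance.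

What should the saddle point look like? The forecaster judged the step to be clearly uphill. It reasoned that such a step should have a late saddle point. That saddle point should resemble a loosened complex of ketene and alkene more than the ring.

How high should the barrier be? The forecaster reasoned that the opening of the ring and conjugation with the amide should ease the climb. It reasoned that two carbon-carbon bonds breaking in one step should still have their price. The forecaster weighed these two considerations and settled on a single figure.

Now the energies of the step. Barriers are counted from the reactant at its lowest located minimum; unless something else is named they are given in electronic energy, in the gas phase, at ωB97M-V/def2-TZVP//B3LYP-D3(BJ)/def2-SVP. The step carries a reaction energy in electronic energy between the separate, relaxed molecules of the two sides at ωB97M-V/def2-TZVP//B3LYP-D3(BJ)/def2-SVP in the gas phase that comes to 29.2 kcal/mol. The saddle point presents a 54.2 kcal/mol barrier in electronic energy above the reactant at its lowest located minimum at ωB97M-V/def2-TZVP//B3LYP-D3(BJ)/def2-SVP in the gas phase. The blind forecast of 50.0 kcal/mol for the barrier in electronic energy above the reactant at its lowest located minimum at ωB97M-V/def2-TZVP//B3LYP-D3(BJ)/def2-SVP in the gas phase lies 4.2 kcal/mol under the calculated value.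

How far apart do the ring atoms stand at the saddle point? The calculation gives a C7-C4 distance of 1.56 Å at the reactant end of the path and a C7-C4 distance of 2.44 Å at the transition state. The forecast of 2.35 Å for C7-C4 is 0.09 Å shorter than the calculated value and counts as a hit.

The second breaking bond runs from a C9-C8 distance of 1.55 Å at the reactant end of the path to a C9-C8 distance of 1.83 Å at the transition state. The forecast of 2.00 Å for C9-C8 is 0.17 Å longer than the calculated value.

What do the bonds and atoms look like at that point? The bond orders are of Wiberg's kind, in the IAO basis and the charges are IAO charges, at B3LYP-D3(BJ)/def2-SVP. Of the two breaking bonds, the saddle point has C7-C4 with a bond order of 0.33 at the transition state and C9-C8 with a bond order of 0.52. Inside the two departing fragments stand C7-C8 with a bond order of 1.42 and C4-C9 with a bond order of 1.30.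

The ring carbons come next, each at both points of the path. One end of C7-C4 has a charge of -0.31 e on C7 at the reactant end of the path and a charge of -0.40 e on C7 at the transition state. The other end has a charge of -0.24 e on C4 at the reactant end of the path and a charge of -0.14 e on C4 at the transition state. One end of C9-C8 has a charge of -0.22 e on C9 at the reactant end of the path and a charge of -0.21 e on C9 at the transition state. The other end has a charge of 0.39 e on C8 at the reactant end of the path and a charge of 0.35 e on C8 at the transition state.

How much of the change has happened at the saddle point? C7-C4 has made 67% of its change in bond order, and C9-C8 has made 44% of its change in bond order. On average the two breaking bonds stand at 56% of their change in bond order. The path runs in one stage. The blind forecast that the transition state would be late does not hold: this is a central transition state.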